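`C[NH:8][O:6][C:7](N)=O`

The forecaster pictured a shift of the carbamoyl group from O6 to the neighbouring N8, with the bond between these two atoms staying in place. The drawn structures show that much to anyone. In the reactant `C[NH:8][O:6][C:7](N)=O` the carbonyl carbon C7 hangs on O6, and N8 carries a methyl group and a hydrogen. In the product `C[N@@H+:8]([O-:6])[C:7](N)=O` the same carbon hangs on N8, which now bears a formal positive charge, while O6 bears a formal negative charge. N8-C7 forms and C7-O6 breaks, and the three reacting atoms make up a three-membered ring at the transition state.

The forecaster reasoned that the lone pair on the nitrogen would have to reach the carbonyl carbon at an awkward angle inside so small a ring. It reasoned that this poor line of approach should make the climb costly. The forecaster thought that a neutral molecule turning into a species with separated charges should pay heavily with no surrounding medium to help. The amino group on the carbonyl carbon was expected to make that carbon a poorer target for the nitrogen, and the methyl group on the nitrogen was expected to help only mildly. The forecaster concluded that the product should lie above the reactant in energy, and that the transition state should therefore look like the product. It expected the new bond to nitrogen to be largely made at that point, and it expected the bond to oxygen to be stretched but still partly present.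

How does the geometry of the saddle point come out? The calculation gives lengths of 1.54 Å for N8-C7 and 1.71 Å for C7-O6 at the transition state. For reference, the calculation places C7-O6 at 1.37 Å at the reactant end of the path and N8-C7 at 1.57 Å at the product end of the path. On the forming bond, the blind forecast of 1.70 Å for N8-C7 at the transition state came out 0.16 Å too long. On the breaking bond, the forecast of 1.95 Å for C7-O6 came out 0.24 Å too long.

Distances alone leave open how far each bond has changed, and a second measure is needed: by bond order is meant the Wiberg bond order in the IAO basis, by charge the IAO charge, at B3LYP-D3(BJ)/def2-SVP. The calculation finds N8-C7 with a bond order of 0.68 at the transition state and C7-O6 with a bond order of 0.45. Expressed as progress, N8-C7 has made 90% of its change in bond order, whereas C7-O6 has made 60% of its change in bond order. The calculation also shows that the two forming and breaking bonds have made 75% of their change in bond order on average. The charges tell how the electrons are redistributed among the three ring atoms. The calculation puts -0.21 e on N8 at the reactant end of the path and -0.29 e on O6. At the saddle point it puts 0.02 e on N8 at the transition state and -0.50 e on O6. On the position of the saddle point along the path, the blind forecast that the transition state would be late holds: this is a late transition state.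

What remains is the height of the climb, and for that a convention must be fixed: the level is ωB97M-V/def2-TZVP//B3LYP-D3(BJ)/def2-SVP in the gas phase and the energies are given in electronic energy, unless something else is named; a barrier is counted from the minimum at the reactant end of the path. Between the two end points the calculation gives a reaction energy of 21.2 kcal/mol in electronic energy between the minima at the two ends of the path at ωB97M-V/def2-TZVP//B3LYP-D3(BJ)/def2-SVP in the gas phase. For the climb itself the calculation gives a 41.4 kcal/mol barrier in electronic energy above the minimum at the reactant end of the path at ωB97M-V/def2-TZVP//B3LYP-D3(BJ)/def2-SVP in the gas phase. As to that number, the blind forecast of 42.0 kcal/mol for the barrier in electronic energy above the minimum at the reactant end of the path at ωB97M-V/def2-TZVP//B3LYP-D3(BJ)/def2-SVP in the gas phase came out 0.6 kcal/mol too high, which counts as a hit.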